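`COC(=O)[C:4](C#N)=[N+:7]=[N-:5].C/[N:2]=[CH:1]/CC(F)(F)F`

The bonds to make are C4-C1 and N5-N2, in `COC(=O)[C:4](C#N)=[N+:7]=[N-:5].C/[N:2]=[CH:1]/CC(F)(F)F>>COC(=O)[C@:4]1(C#N)[N:7]=[N:5][N:2](C)[C@H:1]1CC(F)(F)F`. As drawn, from left to right, this step is a 1,3-dipolar cycloaddition of a diazo compound to an imine. Partner A is `COC(=O)[C:4](C#N)=[N+:7]=[N-:5]`, which bears C4, N5 and N7, and partner B is `C/[N:2]=[CH:1]/CC(F)(F)F`, which bears C1 and N2. No atom leaves either molecule. C4-N7 drops to a single bond, C1-N2 drops to a single bond, and the product has a ring of five atoms: C4, N7, N5, N2 and C1. N7-N5 is drawn double on both sides.

Next I look at what sits on those atoms. C4 carries an ester group and a cyano group. C1 carries one hydrogen and a methylene with a trifluoromethyl group on it, and N2 carries a methyl group. In the drawing of partner A, N7 has the formal plus charge and N5 the formal minus charge.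

That leaves some practical questions. Do the two new bonds come in one go, or one and then the other? Which partner feeds electrons to which? What does it cost to bend each molecule into shape, and how high is the climb?

Bond orders are Wiberg bond orders in the IAO basis and charges are IAO charges, at B3LYP-D3(BJ)/def2-SVP. The saddle point has C4-C1 at 2.11 Å and N5-N2 at 1.93 Å at the transition state. The finished ring has C4-C1 measuring 1.56 Å at the product end of the path and N5-N2 measuring 1.34 Å. The new links at the saddle point show a bond order of 0.43 for C4-C1 at the transition state and a bond order of 0.48 for N5-N2. The old bonds still show a bond order of 1.06 for C4-N7, a bond order of 1.44 for C1-N2 and a bond order of 2.29 for N7-N5.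

How far has each new bond come at the top of the climb? C4-C1 has made 45% of its change in bond order, and N5-N2 has made 39% of its change in bond order. The two forming bonds have made 42% of their change in bond order on average, and the transition state is central. Along the path C4-C1 and N5-N2 change together, and along the path the bonds change in one stage.

Now the electrons and the energy. Energies are given in electronic energy at M06-2X/def2-TZVP//B3LYP-D3(BJ)/def2-SVP in the gas phase and a barrier is counted from the separated molecules, unless something else is named. Looking at the orbitals of the two molecules, the gap from the HOMO of partner A to the LUMO of partner B at B3LYP-D3(BJ)/def2-SVP, 6.9 eV, is larger than the gap from the HOMO of partner B to the LUMO of partner A at B3LYP-D3(BJ)/def2-SVP, 4.3 eV. As for the flow of charge, partner B has given up 0.03 e of charge at the transition state.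

Then comes the cost of getting both molecules into shape. The electronic distortion energy of partner B at B3LYP-D3(BJ)/def2-SVP in the gas phase, 12.9 kcal/mol, is smaller than that of partner A, 32.9 kcal/mol. The 32.9 kcal/mol of electronic energy to distort partner A, the 12.9 kcal/mol of electronic energy to distort partner B and the electronic interaction energy of -23.9 kcal/mol between them add up to the barrier of 21.9 kcal/mol in electronic energy above the separated molecules at B3LYP-D3(BJ)/def2-SVP in the gas phase.

For the step as a whole, the calculation gives a 28.8 kcal/mol barrier in electronic energy above the separated molecules at M06-2X/def2-TZVP//B3LYP-D3(BJ)/def2-SVP in the gas phase. The step ends with a reaction energy that comes to -14.6 kcal/mol in electronic energy between the separate, relaxed molecules of the two sides at M06-2X/def2-TZVP//B3LYP-D3(BJ)/def2-SVP in the gas phase.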